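The frontier orbitals are the place to begin for the step `C1CC1[N+:8](=[CH2:6])[O-:7].COC[N:2]=[CH2:3]>>COC[N:2]1[CH2:6][N:8](C2CC2)[O:7][CH2:3]1`, in which partner A is `[CH2:6]=[N+:8]([O-:7])C1CC1`, which bears C6, O7 and N8, and partner B is `[CH2:3]=[N:2]COC`, which bears N2 and C3. The calculation places the HOMO of partner A at -6.1 eV at B3LYP-D3(BJ)/def2-SVP and the LUMO of partner A at -0.7 eV at B3LYP-D3(BJ)/def2-SVP. Partner B has the HOMO of partner B at -6.9 eV at B3LYP-D3(BJ)/def2-SVP and the LUMO of partner B at -0.6 eV at B3LYP-D3(BJ)/def2-SVP. Which pairing of a filled orbital on one partner with an empty orbital on the other spans the narrower gap? Here the gap from the HOMO of partner B to the LUMO of partner A at B3LYP-D3(BJ)/def2-SVP, 6.2 eV, is larger than the gap from the HOMO of partner A to the LUMO of partner B at B3LYP-D3(BJ)/def2-SVP, 5.5 eV.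

The step drawn here, read from left to right, is a 1,3-dipolar cycloaddition of a nitrone to an imine.

The drawn structures show what has to change. In partner A, N8 bears a formal positive charge and a cyclopropyl group, O7 bears a formal negative charge, and C6 is a methylene end joined to N8 by a double bond. In partner B, N2 carries the methoxymethyl group and is joined to the methylene end C3 by a double bond. Two bonds form, C6-N2 and O7-C3, and the product contains a five-membered ring. C6-N8 drops to a single bond, and N2-C3 drops to a single bond. How long are the new bonds at the endo transition state, and how far has each come?

The optimised structure, with a single imaginary frequency of 467i cm-1, has C6-N2 at 1.93 Å and O7-C3 at 2.12 Å at the transition state. The product end of the path has C6-N2 at 1.46 Å at the product end of the path and O7-C3 at 1.45 Å. The charges are IAO charges and the bond orders are of Wiberg's kind, in the IAO basis, at B3LYP-D3(BJ)/def2-SVP. The two new bonds appear with C6-N2 with a bond order of 0.46 at the transition state and O7-C3 with a bond order of 0.36. Within the partners stand C6-N8 with a bond order of 1.34, N2-C3 with a bond order of 1.55 and N8-O7 with a bond order of 1.15. In terms of progress, C6-N2 stands at 46% of its change in bond order, and O7-C3 stands at 37% of its change in bond order. This is a central transition state, and the path runs in one stage.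

Do the reacting atoms of partner A keep their charges on the way to the saddle point? The starting structure has C6 with a charge of -0.23 e at the reactant end of the path and O7 with a charge of -0.52 e. The saddle point has C6 with a charge of -0.10 e at the transition state and O7 with a charge of -0.48 e.

How high is the climb? For the energies of the step, unless something else is named, an energy here is an electronic energy at ωB97M-V/def2-TZVP on geometries from B3LYP-D3(BJ)/def2-SVP in the gas phase, and a barrier is counted from the separated molecules. The calculation gives a barrier in electronic energy above the separated molecules at ωB97M-V/def2-TZVP//B3LYP-D3(BJ)/def2-SVP in the gas phase that comes to 8.4 kcal/mol. What does it cost to bend each partner into shape, and what do the bent partners return? On this question, the 15.9 kcal/mol of electronic energy to distort partner A, the 6.0 kcal/mol of electronic energy to distort partner B and the electronic interaction energy of -17.5 kcal/mol between them add up to the barrier of 4.4 kcal/mol in electronic energy above the separated molecules at B3LYP-D3(BJ)/def2-SVP in the gas phase. Where does the step end? The two sides are separated by a -28.9 kcal/mol reaction energy in electronic energy between the separate, relaxed molecules of the two sides at ωB97M-V/def2-TZVP//B3LYP-D3(BJ)/def2-SVP in the gas phase.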